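`[NH:7]=[CH2:6].[H]/N=[C:3](/C)[OH:8]`

The bonds to watch are N7-C3, C6-O8, C3-O8 and C6-N7, and you can read all four off the drawing: `[NH:7]=[CH2:6].[H]/N=[C:3](/C)[OH:8]>>[H]/N=[C:3](/C)[NH:7][CH2:6][OH:8]`. In this step, as in every member of its class, a carbon-nitrogen bond forms, a carbon-oxygen bond forms, a carbon-oxygen bond breaks and a carbon-nitrogen double bond becomes a single bond; the members are steps that start from two molecules, all from a public data set and recomputed here. The class takes in which changing bonds share an atom and leaves out all else in a structure; in size the members go up to 10 non-hydrogen atoms.

What are the two molecules? One is methanimine, the smallest imine: C6 is a methylene carbon, doubly bonded to N7, and N7 carries one hydrogen. The other is acetimidic acid. Its C3 carries a methyl group, a hydroxyl group through O8, and a double bond to a nitrogen with a hydrogen of its own.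

What has to happen between them? Take C3 to begin with. The nitrogen N7 of the imine attaches to this carbon, and the new bond N7-C3 forms. On the same carbon, C3-O8 breaks. The oxygen O8 now needs a partner, and it finds one in the methylene carbon: C6-O8 forms. In the same step, C6-N7 drops to a single bond. And at the saddle point? There the reacting atoms C3, N7, C6 and O8 form a ring of four atoms.

What is new in the product? C3 now bears N7 in place of the hydroxyl group, and C6 bears that hydroxyl group, with N7 as the link between the two carbons.

In this class two molecules meet at the saddle point; its barriers here are measured from the separated molecules, at B3LYP-D3(BJ)/def2-SVP, on that level's own geometries and harmonic frequencies, each gas ideal at 1 atm, 298.15 K. To reach a free energy of activation the electronic barrier is corrected for zero-point energy, for thermal enthalpy and, through minus the temperature times its change, for entropy. In free energy the barrier of this step reads 63.5 kcal/mol, in electronic energy 51.2 kcal/mol: they differ by the correction, +12.3 kcal/mol. +12.6 kcal/mol is the entropy term by itself: where two molecules moved and turned freely, one unit does so at the saddle point, and the rest has become vibration. The class is counted over 65 steps: their median correction is +12.3 kcal/mol, and four in five of them fall between +10.7 kcal/mol and +14.0 kcal/mol; the step told here lies inside that range. An estimate for a further step of the class: its electronic barrier and 12.3 kcal/mol on top, give or take 1.7 kcal/mol; at least four counted steps in five bear that out. 51.2 kcal/mol plus 12.3 kcal/mol makes 63.5 kcal/mol; computed: 63.5 kcal/mol; the gap, 0.0 kcal/mol, lies inside the margin.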